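In the alkyne `COC(=O)C[C:7]#[CH:2]`, C2 bears a hydrogen and C7 bears a methylene group, which links it to the methyl ester group. The other partner, `[N-:4]=[N+:1]=[O:3]`, has N4 at one end, O3 at the other and N1 between them. The reaction as drawn is `[N-:4]=[N+:1]=[O:3].COC(=O)C[C:7]#[CH:2]>>COC(=O)C[c:7]1[n:4][n:1][o:3][cH:2]1`. Two bonds form, O3-C2 and N4-C7. The product `COC(=O)Cc1conn1` holds a five-membered ring. As drawn, from left to right, this step is a 1,3-dipolar cycloaddition of nitrous oxide to an alkyne.

The forecaster reasoned that low-lying frontier orbitals would make nitrous oxide a reluctant partner. The forecaster expected its linear skeleton to cost energy on bending before any bonding benefit. The forecaster judged that the methylene would insulate the ester group from the alkyne and leave a weak inductive pull. The climb should therefore be essentially unassisted. For the overall balance, the forecaster reasoned that two new bonds should repay the lost pi bonds. The forecaster expected a weak nitrogen-oxygen single bond in the ring to count against that gain. It also expected the lost multiple bonding of free nitrous oxide to count against it. The forecaster concluded that the step should run clearly downhill but not dramatically.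

How high the saddle point lies is the first question for the calculation. The setting, unless another is named: electronic energy, ωB97M-V/def2-TZVP//B3LYP-D3(BJ)/def2-SVP, the gas phase, with a barrier measured from the separated molecules. The calculation arrives at a 28.6 kcal/mol barrier at ωB97M-V/def2-TZVP//B3LYP-D3(BJ)/def2-SVP in the gas phase, in electronic energy, above the separated molecules. The blind forecast of 32.0 kcal/mol for the barrier in electronic energy above the separated molecules at ωB97M-V/def2-TZVP//B3LYP-D3(BJ)/def2-SVP in the gas phase turned out 3.4 kcal/mol too high.

The minimum at the reactant end of the path offers a second starting point. From there the path shows a 31.1 kcal/mol barrier at ωB97M-V/def2-TZVP//B3LYP-D3(BJ)/def2-SVP in the gas phase, in electronic energy, above the complex of the two partners. Counted from the complex of the two partners the barrier in electronic energy at B3LYP-D3(BJ)/def2-SVP in the gas phase is 3.6 kcal/mol higher than counted from the separated molecules. Keep basis-set superposition in mind: with a double-zeta basis, partners that sit close use each other's basis functions, so the complex and the saddle point both come out a few kcal/mol too low relative to the separated molecules.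

The same geometries can also be taken through other levels. Level after level on the same structures (the saddle point and the minima on both sides, from B3LYP-D3(BJ)/def2-SVP), the barrier in electronic energy above the separated molecules in the gas phase reads 23.4 kcal/mol at B3LYP-D3(BJ)/def2-SVP, 25.5 kcal/mol at B3LYP/6-31G(d), 27.1 kcal/mol at M06-2X/6-31G(d), 31.9 kcal/mol at M06-2X/def2-TZVP and 28.6 kcal/mol at ωB97M-V/def2-TZVP. Three shifts set this against the geometry's own level. First, in electronic energy in the gas phase, the change from B3LYP-D3(BJ)/def2-SVP to B3LYP/6-31G(d)//B3LYP-D3(BJ)/def2-SVP raises the barrier, counted from the separated molecules, by 2.1 kcal/mol. Second, in electronic energy in the gas phase, the change from B3LYP-D3(BJ)/def2-SVP to M06-2X/6-31G(d)//B3LYP-D3(BJ)/def2-SVP raises the barrier, counted from the separated molecules, by 3.7 kcal/mol. Third, in electronic energy in the gas phase, the change from B3LYP-D3(BJ)/def2-SVP to M06-2X/def2-TZVP//B3LYP-D3(BJ)/def2-SVP raises the barrier, counted from the separated molecules, by 8.5 kcal/mol.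

The path ends at the product. The step has a -47.8 kcal/mol reaction energy at ωB97M-V/def2-TZVP//B3LYP-D3(BJ)/def2-SVP in the gas phase, in electronic energy, between the separate, relaxed molecules of the two sides. The path shows a -43.2 kcal/mol reaction energy at ωB97M-V/def2-TZVP//B3LYP-D3(BJ)/def2-SVP in the gas phase, in electronic energy, between the minima at the two ends of the path. The geometry's own level gives a -41.8 kcal/mol reaction energy at B3LYP-D3(BJ)/def2-SVP in the gas phase, in electronic energy, between the minima at the two ends of the path. The blind forecast of -28.0 kcal/mol for the reaction energy in electronic energy between the separate, relaxed molecules of the two sides at ωB97M-V/def2-TZVP//B3LYP-D3(BJ)/def2-SVP in the gas phase turned out 19.8 kcal/mol too high.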